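The bonds to be made and the bond to be broken carry their atom labels in this drawing: `CO[B:8](OC)[CH2:5]/[CH:6]=[CH:9]/Cl.C[CH:2]=[O:4]>>CO[B:8](OC)[O:4][C@H:2](C)[C@@H:9](Cl)[CH:6]=[CH2:5]`. The step drawn here, read from left to right, is an allylboration of an aldehyde.

The left side holds two molecules. One is `CO[B:8]([CH2:5]/[CH:6]=[CH:9]/Cl)OC`, in which boron, B8, carries two methoxy groups and is attached through C5 to a chain of three carbons, C5, C6 and C9. That chain has its double bond between C6 and C9, with chlorine on C9, and as drawn C5 and the chlorine stand on opposite sides of this double bond. The other molecule is the aldehyde `C[CH:2]=[O:4]`, whose carbon C2 bears a methyl group and a hydrogen and is double-bonded to the oxygen O4.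

The right side holds a single molecule, `[CH2:5]=[CH:6][C@H:9](Cl)[C@@H:2](C)[O:4][B:8](OC)OC`. Two new bonds are present in it. C9-C2 forms, joining the chlorine-bearing carbon to the aldehyde carbon. B8-O4 forms, placing the aldehyde oxygen on boron, which then carries three oxygens. C5-B8 breaks, leaving C5 as a methylene end. C6-C5 rises to a double bond. C9-C6 drops to a single bond, and O4-C2 drops to a single bond as well. In the product, C9 with its chlorine and C2 with its methyl group are both stereocentres, each with the configuration drawn.

In this class two molecules become one; everything here is at B3LYP-D3(BJ)/def2-SVP in the gas phase, the geometries and harmonic frequencies too; both reaction energies are taken between the separate, relaxed molecules of the two sides, the reactant side's energy being taken off the product side's. The electronic reaction energy of this step, -46.2 kcal/mol, becomes -42.2 kcal/mol with zero-point energy: the correction amounts to +4.0 kcal/mol. Every vibration keeps some energy even at absolute zero, its zero-point energy; where two molecules join, part of their translation and rotation turns into new vibrations, which add to the product side's zero-point energy. Leaving the class aside and counting all 22,029 computed steps in which two molecules become one, none larger than 28 non-hydrogen atoms, the median correction is +4.5 kcal/mol, four in five from +3.4 kcal/mol to +5.6 kcal/mol; a step of an unknown class can go by this: add 4.5 kcal/mol to its electronic reaction energy, give or take 1.1 kcal/mol. That margin comes from the classes counted, most of them cycloadditions, and holds less often outside them. Among 98 counted steps of this class the median correction is +4.0 kcal/mol; +3.3 kcal/mol to +4.6 kcal/mol holds four in five; this step's own correction lies inside that range. To estimate the reaction energy with zero-point energy of a further step of this class, add 4.0 kcal/mol to its electronic reaction energy and allow 0.7 kcal/mol, as far as that range reaches from the median; such a margin covers the correction alone and says nothing of how accurate either reaction energy is. Worked on this step, the rule by the count of molecules gives -41.7 kcal/mol; computed: -42.2 kcal/mol; 0.5 kcal/mol apart, inside the count's margin of 1.1 kcal/mol. The class's rule on this step: -46.2 kcal/mol plus 4.0 kcal/mol gives -42.2 kcal/mol, which is the computed value to the tenth; here the class's rule comes nearer.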